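What exactly changes between the atoms when this ylide meets this bromoalkyne?

Start with the groups drawn at the reacting atoms. The ylide `CC(C)/[CH:2]=[N+:3](/C)[CH2-:7]` carries an isopropyl group and one hydrogen on C2, and a methyl group on N3, which stands between C2 and C7. C7 is a methylene end with a formal negative charge, N3 has a formal positive charge, and C2-N3 is drawn double. The partner `Br[C:6]#[CH:1]` is an alkyne with a bromine atom on C6 and a hydrogen on C1, and C6-C1 is drawn triple. The product is `CC(C)[C@@H:2]1[N:3](C)[CH2:7][CH:1]=[C:6]1Br`.

The step drawn here, read from left to right, is a 1,3-dipolar cycloaddition of an azomethine ylide to an alkyne.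

On the product side two bonds are new: C2-C6 joins the carbon with the isopropyl group to the carbon with the bromine, and C7-C1 joins the methylene end to the alkyne carbon with the hydrogen. No bond breaks in the drawing. C2-N3 drops to a single bond, and C6-C1 drops to a double bond. The product is a five-membered ring of C2, N3, C7, C1 and C6, and N3 and C7 carry no formal charge in it. C2 is a stereocentre there, drawn as one configuration, with the isopropyl group, its hydrogen, N3 and C6 around it.

Only the level of the energy changes: the geometries are those of B3LYP-D3(BJ)/def2-SVP; a reaction energy is the difference between the separate, relaxed molecules of the two sides; all energies are electronic energies in the gas phase. For this step the calculation gives a reaction energy of -92.9 kcal/mol at B3LYP-D3(BJ)/def2-SVP and of -93.8 kcal/mol at ωB97M-V/def2-TZVP: a shift of -0.9 kcal/mol. Over 482 counted steps of this class, the shift has a median of -3.8 kcal/mol, eight of ten from -5.5 kcal/mol to -1.4 kcal/mol; this step is among those counted and lies over that span. On a further step of the class, its reaction energy at B3LYP-D3(BJ)/def2-SVP less 3.8 kcal/mol stands for the one at ωB97M-V/def2-TZVP, allowing 2.4 kcal/mol, that span's farthest reach from its median; the margin is on the shift between the two levels alone, not on how accurate either level is. Applied to this step, the rule turns -92.9 kcal/mol into -96.7 kcal/mol (less 3.8 kcal/mol); at ωB97M-V/def2-TZVP the calculation gives -93.8 kcal/mol, 2.9 kcal/mol away, outside the margin.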